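Let us put the reactant on the board, `C=[C:6](/[CH:3]=[CH:4]\C)[C:1](N)(O)[OH:8]`, and read what sits where. C1 is a carbon with four single bonds: one to an amino group, one to a hydroxyl group, one to O8, which carries H8, and one to C6. C6 is part of a diene. It bears a terminal methylene group through a double bond, and it is singly bonded to C3. C3 is doubly bonded to C4, and C4 carries a methyl group. On the product side we have `N[C:1](O)=[O:8]` and `C=[C:6]=[CH:3][CH2:4]C`.

Now the bookkeeping. H8 leaves oxygen and ends on carbon, meaning that O8-H8 breaks and C4-H8 forms. The link between the two fragments, C1-C6, breaks. Around these, C1-O8 rises to a double bond, C6-C3 rises to a double bond, and C3-C4 drops to a single bond. If we trace C1, O8, H8, C4, C3, C6 and back to C1, the reacting atoms form a ring of six atoms at the transition state.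

What do we want to learn? How high is the climb? Where on the path does the transition state lie? Does the path have one stage or several? And where along the way does each of the three bonds that are made or broken reach the middle of its change?

Two conventions before any number goes up. On the energies, the level is B3LYP-D3(BJ)/def2-SVP in the gas phase and the energies are given in electronic energy, unless something else is named; a barrier is counted from the minimum at the reactant end of the path. On the bonds, by bond order is meant the Wiberg bond order in the IAO basis, by charge the IAO charge.

We start at the reactant end and look at the gap between H8 and C4, at the bond that holds H8 on oxygen, and at the bond between the two fragments. There, 1% into the stretch of the path in which the bonds change, the electronic energy at B3LYP-D3(BJ)/def2-SVP in the gas phase stands at 11.7 kcal/mol above the minimum at the reactant end of the path; C4-H8 is 1.95 Å long (bond order 0.05), O8-H8 is 0.98 Å long (0.80), C1-C6 is 1.64 Å long (0.87).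

Next, the top of the profile. The calculation places a 44.5 kcal/mol barrier in electronic energy above the minimum at the reactant end of the path at B3LYP-D3(BJ)/def2-SVP in the gas phase on this path. On the same geometries, the second method yields a 53.1 kcal/mol barrier in electronic energy above the minimum at the reactant end of the path at ωB97M-V/def2-TZVP//B3LYP-D3(BJ)/def2-SVP in the gas phase.

Where does that top lie? According to the computed path, the transition state comes at 60% of the stretch of the path in which the bonds change, and judged by how far the bond changes have come, the transition state is central. As to the number of stages, the path runs in one stage.

Then the three bonds, one at a time. For the link between the fragments, C1-C6 reaches half of its change at 52% of the stretch of the path in which the bonds change. For the bond from oxygen to hydrogen, O8-H8 reaches half of its change at 61% of that stretch. For the new bond from carbon to hydrogen, C4-H8 reaches half of its change at 63% of that stretch.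

Finally we walk to the product end and look at the same three distances again: is H8 seated on C4, and how wide is the gap between C1 and C6? At that end, 95% into the stretch of the path in which the bonds change, the electronic energy at B3LYP-D3(BJ)/def2-SVP in the gas phase stands at 15.1 kcal/mol above the minimum at the reactant end of the path; C4-H8 is 1.09 Å long (bond order 0.85), O8-H8 is 1.77 Å long (0.05), C1-C6 is 2.46 Å long (0.05).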